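I start from the bonds to make and break in `C[C:5]#[N+:1][CH2-:2].CO[C:8]#[CH:9]>>CO[C:8]1=[CH:9][C:5](C)=[N:1][CH2:2]1`: C5-C9 and C2-C8 have to form, and nothing drawn has to break. C5 carries the methyl group and is bonded to N1. C2 is the methylene end on N1. C8 carries the methoxy group, and C9 carries a hydrogen. C9-C8 and N1-C5 are each drawn triple on the left and double on the right. On the right, C2, N1, C5, C9 and C8 make a five-membered ring. The step drawn here, read from left to right, is a 1,3-dipolar cycloaddition of a nitrile ylide to an alkyne.

Now the geometries. The saddle point and the minima on both sides were optimised at B3LYP-D3(BJ)/def2-SVP. Every other level I take up is a single point on those geometries. Two questions are open. How high is the saddle point at the geometry's own level? And how far from that number does each other level land? The setting, unless another is named: electronic energy, B3LYP-D3(BJ)/def2-SVP, the gas phase, with a barrier measured from the separated molecules.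

I begin at home. What does the climb cost? The calculation arrives at a 5.9 kcal/mol barrier above the separated molecules, in electronic energy at B3LYP-D3(BJ)/def2-SVP in the gas phase. And the whole step, from the two molecules to the ring? For that I write down a reaction energy that comes to -104.6 kcal/mol between the separate, relaxed molecules of the two sides, in electronic energy at B3LYP-D3(BJ)/def2-SVP in the gas phase. That is my reference pair.

I keep the geometries and turn to B3LYP/6-31G(d). What barrier comes out? I note a 9.1 kcal/mol barrier above the separated molecules, in electronic energy at B3LYP/6-31G(d)//B3LYP-D3(BJ)/def2-SVP in the gas phase. What is the shift? With B3LYP-D3(BJ)/def2-SVP as the reference, B3LYP/6-31G(d)//B3LYP-D3(BJ)/def2-SVP gives a barrier, counted from the separated molecules, that is 3.2 kcal/mol higher, in electronic energy in the gas phase. And the other end of the step? Here I have a reaction energy that comes to -103.6 kcal/mol between the separate, relaxed molecules of the two sides, in electronic energy at B3LYP/6-31G(d)//B3LYP-D3(BJ)/def2-SVP in the gas phase.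

That one is done. I go on to M06-2X/6-311+G(d,p). What is the barrier now? This single point yields a 7.2 kcal/mol barrier above the separated molecules, in electronic energy at M06-2X/6-311+G(d,p)//B3LYP-D3(BJ)/def2-SVP in the gas phase. And the shift? With B3LYP-D3(BJ)/def2-SVP as the reference, M06-2X/6-311+G(d,p)//B3LYP-D3(BJ)/def2-SVP gives a barrier, counted from the separated molecules, that is 1.3 kcal/mol higher, in electronic energy in the gas phase. For the reaction, I record a reaction energy that comes to -105.4 kcal/mol between the separate, relaxed molecules of the two sides, in electronic energy at M06-2X/6-311+G(d,p)//B3LYP-D3(BJ)/def2-SVP in the gas phase.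

Three levels remain, and I take them one basis set after another: ωB97X-D/def2-SVP, ωB97X-D/6-311+G(d,p), ωB97X-D/def2-TZVP. I start with the barrier from the opening one, an 8.0 kcal/mol barrier above the separated molecules, in electronic energy at ωB97X-D/def2-SVP//B3LYP-D3(BJ)/def2-SVP in the gas phase. How far is that from my reference? With B3LYP-D3(BJ)/def2-SVP as the reference, ωB97X-D/def2-SVP//B3LYP-D3(BJ)/def2-SVP gives a barrier, counted from the separated molecules, that is 2.1 kcal/mol higher, in electronic energy in the gas phase. Its reaction side shows a reaction energy that comes to -112.7 kcal/mol between the separate, relaxed molecules of the two sides, in electronic energy at ωB97X-D/def2-SVP//B3LYP-D3(BJ)/def2-SVP in the gas phase.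

On to the second basis set. Its single point yields an 8.5 kcal/mol barrier above the separated molecules, in electronic energy at ωB97X-D/6-311+G(d,p)//B3LYP-D3(BJ)/def2-SVP in the gas phase. The shift again? With B3LYP-D3(BJ)/def2-SVP as the reference, ωB97X-D/6-311+G(d,p)//B3LYP-D3(BJ)/def2-SVP gives a barrier, counted from the separated molecules, that is 2.6 kcal/mol higher, in electronic energy in the gas phase. I pair it with a reaction energy that comes to -109.1 kcal/mol between the separate, relaxed molecules of the two sides, in electronic energy at ωB97X-D/6-311+G(d,p)//B3LYP-D3(BJ)/def2-SVP in the gas phase.

One level is left. Its saddle point stands at a 9.4 kcal/mol barrier above the separated molecules, in electronic energy at ωB97X-D/def2-TZVP//B3LYP-D3(BJ)/def2-SVP in the gas phase. The reaction side reads as a reaction energy that comes to -107.9 kcal/mol between the separate, relaxed molecules of the two sides, in electronic energy at ωB97X-D/def2-TZVP//B3LYP-D3(BJ)/def2-SVP in the gas phase. One shift remains to write down. With B3LYP-D3(BJ)/def2-SVP as the reference, ωB97X-D/def2-TZVP//B3LYP-D3(BJ)/def2-SVP gives a barrier, counted from the separated molecules, that is 3.5 kcal/mol higher, in electronic energy in the gas phase.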